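From `FC(F)(F)[C:8]#[N+:9][N-:5]c1ccccc1.[CH2:4]=[O:1]>>FC(F)(F)[C:8]1=[N:9][N:5](c2ccccc2)[CH2:4][O:1]1`, the bonds to make are C8-O1 and N5-C4, while C8-N9 drops to a double bond and O1-C4 drops to a single bond. As drawn, from left to right, this step is a 1,3-dipolar cycloaddition of a nitrile imine to a carbonyl group.

Left-hand molecule: `FC(F)(F)[C:8]#[N+:9][N-:5]c1ccccc1`. Its reacting part is a chain of three atoms, C8, N9 and N5. C8 is triply bonded to N9, and N9 is singly bonded to N5. As drawn, N9 carries a formal positive charge and N5 a formal negative charge. The substituents sit on the two ends of the chain: C8 bears the trifluoromethyl group and N5 bears the phenyl ring. N9 has no substituent, only its two neighbours in the chain.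

The partner is formaldehyde, `[CH2:4]=[O:1]`. C4 is doubly bonded to O1 and carries two hydrogens, and O1 has no other neighbour. Neither reacting atom here bears a carbon substituent.

The pairing as drawn puts O1 on the carbon end of the chain, C8, and C4 on the nitrogen end, N5. At the saddle point the reacting atoms form a ring of five atoms.

The product is `FC(F)(F)[C:8]1=[N:9][N:5](c2ccccc2)[CH2:4][O:1]1`. What is new in it is a five-membered ring closed by C8-O1 and N5-C4, and the formal charges are gone. C8 now bears the trifluoromethyl group, O1 and a double bond to N9. N5 now bears the phenyl ring, N9 and C4. C4 keeps its two hydrogens and now sits between N5 and O1.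

On geometries from B3LYP-D3(BJ)/def2-SVP throughout: electronic energies in the gas phase, with barriers from the separated molecules. +2.8 kcal/mol: by so much this step's barrier moves from B3LYP-D3(BJ)/def2-SVP, 2.7 kcal/mol, to B3LYP-D3(BJ)/def2-TZVP, 5.5 kcal/mol. Of its class 35 steps are computed alike: for them that move has a median of +2.9 kcal/mol, and eight of ten lie between +2.4 kcal/mol and +4.7 kcal/mol: this step lies inside that span. Add the class's median to a barrier at B3LYP-D3(BJ)/def2-SVP: in eight of ten or more of these steps the sum lay within 1.8 kcal/mol of the barrier at B3LYP-D3(BJ)/def2-TZVP; on a next step of the class allow for as much. This step's own sum, 5.6 kcal/mol, misses its barrier at B3LYP-D3(BJ)/def2-TZVP by 0.1 kcal/mol: within the allowance; taken as it is, the barrier at B3LYP-D3(BJ)/def2-SVP misses that at B3LYP-D3(BJ)/def2-TZVP by 2.8 kcal/mol; this step is itself among the 35 steps counted.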